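Which bonds have to be made and broken between the labelled atoms of `C[C:2](=[CH2:7])[CH-:6][N+:8](C(F)(F)F)=[CH2:5]>>C[C:2]1=[CH:6][N:8](C(F)(F)F)[CH2:5][CH2:7]1`, what is the molecule on each side, and what sits at the reacting atoms?

As drawn, from left to right, this step is a 1,5-electrocyclisation of a C-vinyl azomethine ylide.

C5-C7 is the one new bond, joining the two methylene ends of the reactant. No bond is broken outright: every pair of atoms bonded in the reactant is still bonded in the product. The change at the other bonds is one of order: N8-C5 drops to a single bond, C2-C7 drops to a single bond, and C6-C2 rises to a double bond.

The reactant is an open-chain, overall neutral molecule with two formal charges, a plus on N8 and a minus on C6. N8 bears the trifluoromethyl group, is double-bonded to the methylene carbon C5 and single-bonded to C6. C6 bears one hydrogen and is joined to C2, which bears a methyl group and is double-bonded to the methylene carbon C7.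

The product is a five-membered ring with one nitrogen and no formal charge. In it, N8 has three single bonds, to C6, to C5 and to the trifluoromethyl carbon, and the ring double bond runs from the hydrogen-bearing C6 to the methyl-bearing C2.

By reaction energy is meant the difference between the reactant and the product, each at its lowest located minimum; all energies are electronic energies in the gas phase; the geometries come from B3LYP-D3(BJ)/def2-SVP and stay the same at both levels.

From M06-2X/def2-TZVP to ωB97M-V/def2-TZVP this step's reaction energy goes from -57.1 kcal/mol to -60.6 kcal/mol; the shift is -3.5 kcal/mol.

In this class, with 124 steps counted, the same change of level shifts the reaction energy by -3.5 kcal/mol in the median, by -4.4 kcal/mol to -2.1 kcal/mol in eight of ten; among those counted, this step lies inside that span.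

On a further step of the class, the estimate of the reaction energy at ωB97M-V/def2-TZVP is the value at M06-2X/def2-TZVP less 3.5 kcal/mol, give or take 1.4 kcal/mol, as far as that span reaches from the median; the margin tells how well the one level can stand in for the other in this class, not how accurate either is.

Worked on this step, -57.1 kcal/mol less 3.5 kcal/mol makes -60.6 kcal/mol: the value at ωB97M-V/def2-TZVP, to the tenth.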